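The step reads `Cc1ccc([C@H]2OC(=O)[C:7](=[CH2:1])[C@@H]2c2ccccc2)cc1.C[C:5](C)C>>Cc1ccc([C@H]2OC(=O)[C:7]([CH2:1][C:5](C)(C)C)[C@@H]2c2ccccc2)cc1`. One bond has to be made, C1-C5, and C1-C7 turns into a single bond; the drawn structures show no bond that breaks outright. The change drawn is an attack of a carbon radical on the unsubstituted end of an alkene that bears a carbonyl group. The substrate carries a five-membered ring with one oxygen atom, with a carbonyl group in the ring, a phenyl group on one ring carbon and, on another, a phenyl ring that bears a methyl group. C5 is the radical centre of the tert-butyl radical and bears three methyl groups. C1 is a methylene carbon with two hydrogens and no other neighbour than C7. C7, at the other end of the double bond, is a ring atom, bonded to the carbonyl carbon and to the ring carbon that bears the phenyl group. In the product, C7 is the carbon drawn as the radical centre, and it stands next to that carbonyl group.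

Two questions are open at the saddle point. How close have C1 and C5 come, and how much has C1-C7 stretched? The double bond of the substrate appears in the calculation as C1-C7 measuring 1.32 Å at the reactant end. The transition state has C1-C5 of length 2.37 Å at the saddle point, alongside C1-C7 measuring 1.34 Å at the saddle point. For comparison, the optimised product has C1-C5 measuring 1.55 Å at the end of the path, alongside C1-C7 measuring 1.48 Å at the product end of the path.

How high does the barrier lie, and where does the step end? Both geometries and energies stem from the neural network potential OrbMol v2. For the energies that come next, the zero is the partners' complex, with gas-phase electronic energy. The climb comes out as a barrier of 1.5 kcal/mol. The step closes with a reaction energy of -29.0 kcal/mol, from start to end of the path. One conformer and arrangement of the partners was followed, and a lower one may exist. The potential stands in for ωB97M-V/def2-TZVPD.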